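In the drawing `N#CC[N:1]=[N+:5]=[N-:4].Fc1cc(F)cc([C:3]#[CH:9])c1>>N#CC[n:1]1[n:5][n:4][cH:9][c:3]1-c1cc(F)cc(F)c1`, N1 of the azide carries a methylene group, and that methylene group carries a cyano group. N5, with its formal positive charge, is bonded to N1 and to N4, and N4 has the formal negative charge. On the alkyne, C3 carries a phenyl ring with two fluorine atoms, while C9 carries a hydrogen atom. The step drawn here, read from left to right, is a 1,3-dipolar cycloaddition of an azide to an alkyne. Two bonds form, N1-C3 and N4-C9, and these close a ring through N1, N5, N4, C9 and C3. The saddle point of this step and the minima on both sides were optimised at B3LYP-D3(BJ)/def2-SVP; each other level named below is a single point on those structures. How far does the barrier differ from that level to each of the others? How high is it at each level? And what reaction energy does each level give?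

Unless something else is named, barriers are counted from the separated molecules and given in electronic energy, in the gas phase, at B3LYP-D3(BJ)/def2-SVP. The shifts come first, and the two single points that share one basis set open the series. From B3LYP-D3(BJ)/def2-SVP to B3LYP/6-31G(d)//B3LYP-D3(BJ)/def2-SVP the barrier, counted from the separated molecules, rises by 6.5 kcal/mol; both barriers are in electronic energy in the gas phase. Next, from B3LYP-D3(BJ)/def2-SVP to M06-2X/6-31G(d)//B3LYP-D3(BJ)/def2-SVP the barrier, counted from the separated molecules, rises by 4.1 kcal/mol; both barriers are in electronic energy in the gas phase. The two remaining single points share one functional and differ in basis set. With the basis set of the geometry's own level, from B3LYP-D3(BJ)/def2-SVP to ωB97X-D/def2-SVP//B3LYP-D3(BJ)/def2-SVP the barrier, counted from the separated molecules, rises by 3.8 kcal/mol; both barriers are in electronic energy in the gas phase. With the other basis set, from B3LYP-D3(BJ)/def2-SVP to ωB97X-D/6-311+G(d,p)//B3LYP-D3(BJ)/def2-SVP the barrier, counted from the separated molecules, rises by 5.2 kcal/mol; both barriers are in electronic energy in the gas phase.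

Now the barriers themselves, in the same order of levels, with the geometry's own level at the head. The reference point is a barrier that comes to 11.8 kcal/mol in electronic energy above the separated molecules at B3LYP-D3(BJ)/def2-SVP in the gas phase. The first single point brings a barrier that comes to 18.3 kcal/mol in electronic energy above the separated molecules at B3LYP/6-31G(d)//B3LYP-D3(BJ)/def2-SVP in the gas phase. The step then shows a barrier that comes to 15.9 kcal/mol in electronic energy above the separated molecules at M06-2X/6-31G(d)//B3LYP-D3(BJ)/def2-SVP in the gas phase. The third single point yields a barrier that comes to 15.6 kcal/mol in electronic energy above the separated molecules at ωB97X-D/def2-SVP//B3LYP-D3(BJ)/def2-SVP in the gas phase. The series closes with a barrier that comes to 17.0 kcal/mol in electronic energy above the separated molecules at ωB97X-D/6-311+G(d,p)//B3LYP-D3(BJ)/def2-SVP in the gas phase.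

The reaction energies stand in that order too, for the whole passage from `N#CCN=[N+]=[N-]` and `C#Cc1cc(F)cc(F)c1` to `N#CCn1nncc1-c1cc(F)cc(F)c1`. The list opens with a reaction energy that comes to -73.4 kcal/mol in electronic energy between the separate, relaxed molecules of the two sides at B3LYP-D3(BJ)/def2-SVP in the gas phase. Next stands a reaction energy that comes to -67.4 kcal/mol in electronic energy between the separate, relaxed molecules of the two sides at B3LYP/6-31G(d)//B3LYP-D3(BJ)/def2-SVP in the gas phase. The calculation then has a reaction energy that comes to -78.1 kcal/mol in electronic energy between the separate, relaxed molecules of the two sides at M06-2X/6-31G(d)//B3LYP-D3(BJ)/def2-SVP in the gas phase. After that comes a reaction energy that comes to -80.2 kcal/mol in electronic energy between the separate, relaxed molecules of the two sides at ωB97X-D/def2-SVP//B3LYP-D3(BJ)/def2-SVP in the gas phase. The final entry is a reaction energy that comes to -74.2 kcal/mol in electronic energy between the separate, relaxed molecules of the two sides at ωB97X-D/6-311+G(d,p)//B3LYP-D3(BJ)/def2-SVP in the gas phase.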